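`C[N-:6][N+:2]#[C:3]C(F)(F)F.O=[N+]([O-])[CH:5]=[CH2:4]>>C[N:6]1[N:2]=[C:3](C(F)(F)F)[CH2:4][C@@H:5]1[N+](=O)[O-]`

`C[N-:6][N+:2]#[C:3]C(F)(F)F.C[CH:5]=[CH2:4]>>C[N:6]1[N:2]=[C:3](C(F)(F)F)[CH2:4][C@@H:5]1C`

The pair shown is made of two reactions of a single class: each time, from left to right as drawn, a 1,3-dipolar cycloaddition of a nitrile imine to an alkene.

The one change between the two structures is the group on C5: the nitro member carries a nitro group there, the methyl member a methyl group. On the left-hand side of each reaction stand two separate molecules. One is the nitrile imine, a chain of N6, N2 and C3, with a methyl group and a formal negative charge on N6, a formal positive charge on N2, and the trifluoromethyl group on C3. The other is the alkene, with C4 as its methylene end and C5 as the end that bears the varied group. On the right-hand side of each stands one molecule, a ring of five atoms, N6, N2, C3, C4 and C5 in that sequence, with no formal charge on N6 or N2. The right-hand side has two bonds that the left-hand side has not: C3-C4 and N6-C5. C4-C5, a double bond on the left, drops to a single bond, and C3-N2, a triple bond on the left, is a double bond on the right. No bond is gone altogether. On both sides the varied group stands directly on C5, an atom whose bonds change; on the right-hand side C5 is the ring atom bonded to N6 and C4.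

Lower means more negative or less positive, and a lower member is named only where the two differ by more than 1.0 kcal/mol; the four reaction energies are computed at B3LYP-D3(BJ)/def2-SVP for the gas phase; neither kind of energy has structures of its own: structures and harmonic frequencies are those of B3LYP-D3(BJ)/def2-SVP; either member's reaction energy is a difference between the separate, relaxed molecules of the two sides: right-hand side less left-hand side; in the free energies the temperature is 298.15 K and each molecule is an ideal gas at 1 atm; a product that is one molecule has less free motion than the two reactants had, and only the free energy counts that loss of entropy. The reaction energies in electronic energy are -72.1 kcal/mol (the nitro member) and -71.5 kcal/mol (the methyl member), 0.6 kcal/mol from each other: no lower member is named. In free energy the nitro member shows a reaction energy of -52.5 kcal/mol, the methyl member one of -51.3 kcal/mol; the difference comes to 1.2 kcal/mol, and the lower value belongs to the nitro member. On paper, the methyl member's reaction forwards and the nitro member's backwards add up to an exchange, whose energy is the methyl member's reaction energy less the nitro member's. On going from electronic energy to free energy the reaction energy of the nitro member shifts by +19.6 kcal/mol, the one of the methyl member by +20.2 kcal/mol; the difference reads +0.6 kcal/mol in electronic energy and +1.2 kcal/mol in free energy and so changes by 0.6 kcal/mol. The count for this class covers 178 pairs built from 213 reactions: signs aside, the median is 19.4 kcal/mol for a reaction energy's shift and 0.4 kcal/mol for a difference's change, and 0.8 kcal/mol bounds the change in eight pairs out of ten; for the 123 pairs that can be ranked in electronic energy, the ranking in free energy is the same in 113, reversed in none and too close to call in 10; the pairs counted for the class include this pair. Looking ahead to the next pair of this class, the difference in free energy can be put equal to the one in electronic energy, a rule that is off by 0.8 kcal/mol or less eight times out of ten; in 113 of the 123 ranked pairs the lower member stays the same; single reaction energies are shifted at least twice as much, 19.4 kcal/mol against 0.4 kcal/mol in the median; whether the harmonic treatment is right in itself, these counts do not say. The rule, applied to this pair, misses by 0.6 kcal/mol, within the 0.8 kcal/mol allowed; in electronic energy no lower member can be named, while in free energy the nitro member lies lower.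

How often such an estimate holds was counted on some computed cases of the class; for further cases it may hold less often.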